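`CC(=O)O[C@H:6]1[CH2:9][CH:7]=[N:8]1>>CC(=O)O/[CH:6]=[N:8]/[CH:7]=[CH2:9]`

`Fc1ccc([C@@H:6]2[CH2:9][CH:7]=[N:8]2)cc1>>Fc1ccc(/[CH:6]=[N:8]/[CH:7]=[CH2:9])cc1`

The two reactions drawn here belong to one class: read from left to right, each is a four-electron ring opening of a 1-azetine.

One group separates the two structures: C6 bears an acetoxy group in the acetoxy member and a 4-fluorophenyl group in the 4-fluorophenyl member. In the acetoxy member an oxygen atom of the group is bonded to C6, and that oxygen carries an acetyl unit; in the 4-fluorophenyl member a ring carbon of the group is bonded to C6, and the fluorine stands para to that carbon. Each reactant is a four-membered ring of three carbon atoms and one nitrogen atom. Around that ring, C6 is bonded to N8 and to the methylene carbon C9, C9 to C7, and C7 to N8 by a double bond. C6 also holds one hydrogen and is a stereocentre as drawn. In both reactions one bond breaks, C9-C6, and no two atoms that were unbonded become bonded. In the same step, C7-N8 drops to a single bond, C9-C7 rises to a double bond and N8-C6 rises to a double bond. The varied group stands directly on C6, an atom of the breaking bond, and it stays there. Each product is an open chain running from C6 through N8 and C7 to C9, with a double bond at each end and a terminal methylene at C9.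

The numbers compared are electronic energies in the gas phase; the zero of both barriers is the reactant at its lowest located minimum; at 1.0 kcal/mol or less a gap counts as too close to call; one set of geometries, from B3LYP-D3(BJ)/def2-SVP, serves both levels. At B3LYP-D3(BJ)/def2-SVP the calculation gives 26.2 kcal/mol for the acetoxy member and 25.5 kcal/mol for the 4-fluorophenyl member; the gap, 0.7 kcal/mol, is too close to call. For the acetoxy member the barrier at B3LYP-D3(BJ)/def2-TZVP is 25.1 kcal/mol, for the 4-fluorophenyl member it is 24.0 kcal/mol; the 4-fluorophenyl member's is the lower by 1.1 kcal/mol. The change from B3LYP-D3(BJ)/def2-SVP to B3LYP-D3(BJ)/def2-TZVP moves the acetoxy member's barrier by -1.1 kcal/mol and the 4-fluorophenyl member's by -1.5 kcal/mol; the gap, the 4-fluorophenyl member's barrier less the acetoxy member's, goes from -0.7 kcal/mol to -1.1 kcal/mol: a move of 0.4 kcal/mol. Taking the counted pairs of the class together, 399 pairs of 336 reactions, a single barrier moves by a median of 1.3 kcal/mol, the gap of a pair by a median of 0.3 kcal/mol, signs left aside; eight of ten gaps keep within 1.0 kcal/mol; the order that is called at B3LYP-D3(BJ)/def2-SVP, in 266 pairs, stands at B3LYP-D3(BJ)/def2-TZVP in 243, is turned round in none and is too close to call in 23; the count holds this pair too. Where a further pair of the class comes in, the gap at B3LYP-D3(BJ)/def2-TZVP is estimated as the gap at B3LYP-D3(BJ)/def2-SVP, plus or minus 1.0 kcal/mol in eight cases of ten; against a gap's 0.3 kcal/mol, a barrier's own median move is 1.3 kcal/mol: twice as much or more; how true either level is lies outside these numbers. This pair's own move of the gap, 0.4 kcal/mol, lies within the 1.0 kcal/mol of eight in ten; at B3LYP-D3(BJ)/def2-SVP the two are too close to call; at B3LYP-D3(BJ)/def2-TZVP the 4-fluorophenyl member has the lower barrier.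

How often such an estimate holds was counted on some computed cases of the class; for further cases it may hold less often.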